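Two bonds have to be made in `Clc1ccc([N:6]=[N+:3]=[N-:5])cc1.C[C:9]#[C:7]C(F)F>>C[c:9]1[n:6](-c2ccc(Cl)cc2)[n:3][n:5][c:7]1C(F)F`: N6-C9 and N5-C7. No bond has to be broken outright, and no atom leaves either molecule.

The step drawn here, read from left to right, is a 1,3-dipolar cycloaddition of an azide to an alkyne.

In `[N-:5]=[N+:3]=[N:6]c1ccc(Cl)cc1` a chain of three nitrogens runs from N6, which carries the chlorophenyl ring, through N3 to the terminal N5; the drawing puts a formal plus charge on N3 and a formal minus charge on N5. The chlorine stands para to N6 on the benzene ring. In `C[C:9]#[C:7]C(F)F` the triple bond C9-C7 joins two carbons that carry no hydrogen: C9 bears the methyl group and C7 the difluoromethyl group. The drawing pairs N6 with C9 and N5 with C7. In `C[c:9]1[c:7](C(F)F)[n:5][n:3][n:6]1-c1ccc(Cl)cc1` three nitrogens and two carbons make up a five-membered ring, and the formal charges are gone from the drawing. N6-N3, N3-N5 and C9-C7 stand in that ring as its remaining edges, with C9 next to N6 and C7 next to N5. The chlorophenyl ring, the methyl group and the difluoromethyl group stay attached to N6, C9 and C7 throughout the drawn change.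

The path can now be followed from the reactant end onward. In the calculation, the level is B3LYP-D3(BJ)/def2-SVP in the gas phase, the energies are given in electronic energy and a barrier is counted from the complex of the two partners, unless something else is named. For the bonds, charges are IAO charges and bond orders are Wiberg bond orders in the IAO basis.

Where does the transition state lie? The transition state is reached at 28% of the stretch of the path in which the bonds change. The atoms to look at there are the pairs N6 and C9, N5 and C7: at 28% of the stretch of the path in which the bonds change, the electronic energy at B3LYP-D3(BJ)/def2-SVP in the gas phase is 22.2 kcal/mol above the complex of the two partners, with N6-C9 at 2.28 Å (bond order 0.24), N5-C7 at 2.10 Å (0.31).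

How high is the barrier? The calculation gives a 22.2 kcal/mol barrier above the complex of the two partners, in electronic energy at B3LYP-D3(BJ)/def2-SVP in the gas phase. Beside it stands a 25.1 kcal/mol barrier above the complex of the two partners, in electronic energy at ωB97M-V/def2-TZVP//B3LYP-D3(BJ)/def2-SVP in the gas phase.

How far have the bond changes come at the transition state? Judged by how far the bond changes have come at the transition state, 21% on average (under 40% early, over 60% late), the transition state is early; the per cent of the stretch says where it lies on the way, which is another measure. Along the path the bonds change in one stage.

The same two pairs, N6 and C9, N5 and C7, are the ones to look at once more, now that the ring is nearing its drawn form: at 97% of the stretch of the path in which the bonds change, the electronic energy at B3LYP-D3(BJ)/def2-SVP in the gas phase is 39.6 kcal/mol below the complex of the two partners, with N6-C9 at 1.47 Å (bond order 1.15), N5-C7 at 1.39 Å (1.25).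

From the point at 97% of that stretch the energy has 24.6 kcal/mol yet to fall to the minimum at the product end of the path. The step has a reaction energy that comes to -64.2 kcal/mol between the minima at the two ends of the path, in electronic energy at B3LYP-D3(BJ)/def2-SVP in the gas phase.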